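The ring in which the bonds change at the saddle point of `C[N:8]=[N+:5]=[N-:3].C[C:6]([N+](=O)[O-])=[CH2:2]>>C[N:8]1[N:5]=[N:3][CH2:2][C@:6]1(C)[N+](=O)[O-]` has five atoms: N8, N5 and N3 of the azide, C2 and C6 of the alkene. The azide `C[N:8]=[N+:5]=[N-:3]` is a chain of three nitrogens: N8 carries the methyl group, N5 in the middle bears a formal positive charge, and N3 at the open end bears a formal negative charge and no substituent. In the alkene `[CH2:2]=[C:6](C)[N+](=O)[O-]`, C6 and C2 are joined by a double bond; C6 carries a methyl group and a nitro group, and C2 is a methylene end with two hydrogens. Each partner is neutral overall. Two bonds must form to join the partners at both ends: N8-C6 and N3-C2. The drawn pairing places the substituted nitrogen N8 on the substituted carbon C6, and the unsubstituted N3 on the methylene end C2. The product `C[N:8]1[N:5]=[N:3][CH2:2][C@:6]1(C)[N+](=O)[O-]` as drawn holds a five-membered ring, in ring order N8, N5, N3, C2, C6. Its drawn bonds give the rest of the change: N8-N5 drops to a single bond, and C6-C2 drops to a single bond. N5-N3 is drawn as a double bond on both sides of the arrow, and in the product N5 and N3 carry no formal charge. C6 now bears four different groups, namely the methyl group, the nitro group, N8 and C2, and it is drawn as a stereocentre. The methyl groups and the nitro group take no part in the drawn bond changes. N8-C6 and N3-C2 form in the same step, across one saddle point. How high is the barrier to this ring closure?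

Each number in a solvent rests on single points at the gas-phase geometries, in electronic energy at B3LYP-D3(BJ)/def2-SVP, and is set against the gas phase; the barrier is counted from the complex of the two partners; up to 0.5 kcal/mol counts as about the same. The calculation gives a barrier of 19.0 kcal/mol in the gas phase for this step. Acetonitrile lowers the barrier by 0.2 kcal/mol in the conductor-like model and lowers it by 0.6 kcal/mol in SMD: the first counts as about the same as in the gas phase. Toluene lowers the barrier by 0.1 kcal/mol in the conductor-like model and lowers it by 0.5 kcal/mol in SMD: both count as about the same as in the gas phase. Acetonitrile and toluene leave the barrier about where the other does, 0.1 kcal/mol apart, both in the conductor-like model. The charges are IAO charges. The labelled atoms are N8, N5 and N3 of the azide chain and C6 and C2 of the alkene: N8-C6 and N3-C2 form, and N8-N5 and C6-C2 drop to single bonds. At the transition state the labelled atoms bear 0.26 e less charge, signs aside, than at the reactant end of the path. Take 100 steps computed alike whose labelled atoms bear over 0.10 e less charge, signs aside, at the transition state: acetonitrile in the conductor-like model lowers the barrier in 31 of them, leaves it about the same in 36 and raises it in 33; this step is among the 36 with about the same barrier; in SMD acetonitrile lowers this step's barrier.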